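The forecaster had the two drawn molecules, the product, the list of bonds that change, and the method in front of it. It had no geometry, no energy and no bond order from any calculation. What anyone can read from the drawings is this: partner A is `C[CH:6]=[N+:7]=[N-:5]`, which bears N5, C6 and N7, and partner B is `[CH2:8]=[CH:4]N(C)C`, which bears C4 and C8. The whole reaction, with labels, is `C[CH:6]=[N+:7]=[N-:5].CN(C)[CH:4]=[CH2:8]>>CN(C)[C@H:4]1[C@H:6](C)[N:7]=[N:5][CH2:8]1`. Two new bonds are drawn in the product. C6-C4 forms between the methyl-bearing carbon of partner A and the carbon of partner B that carries the dimethylamino group. N5-C8 forms between the end nitrogen of partner A and the methylene end of partner B. The product is a ring of five atoms with a nitrogen-nitrogen double bond in it.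

From there the forecaster reasoned about which end of each partner would reach for which. It thought that the dimethylamino group would push electron density onto C8 and that N5 would be the accepting end of partner A. The forecaster concluded that N5-C8 should be the tighter of the two contacts at the saddle point. It expected C6-C4 to stay long, since both of its carbons were thought to be rich in electrons (probably a mistake for C4, which is the electron-poorer end of the enamine double bond) and both carry a substituent. On the barrier, the forecaster argued that partner A should react faster with electron-poor alkenes, so that this pairing would be a mismatch. It expected the cost of bringing two molecules together to come on top of that. As to the look of the saddle point, the forecaster judged that the long contacts and the mismatch would place it as central.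

Now to the optimised structure. The reacting atoms close a ring of five atoms at the saddle point, and the vibration that carries the system over it has a single imaginary frequency of 466i cm-1. The carbon-carbon contact comes out with C6-C4 measuring 2.28 Å at the transition state. On that distance, the forecast of 2.40 Å for C6-C4 was 0.12 Å too long, which counts as a hit. The other contact is found with N5-C8 measuring 2.20 Å. The forecast of 2.15 Å for N5-C8 was 0.05 Å too short, which counts as a hit. For scale, the finished ring has C6-C4 measuring 1.55 Å at the product end of the path and N5-C8 measuring 1.48 Å.

Distances between different pairs of elements are awkward to set side by side, and bond orders are the handier yardstick. A word on terms: by bond order is meant the Wiberg bond order in the IAO basis, by charge the IAO charge, at B3LYP-D3(BJ)/def2-SVP. By that yardstick, the bond order of C6-C4 at the transition state, 0.34, and that of N5-C8, 0.35, are about the same. Followed over the whole route, along the path C6-C4 and N5-C8 change together, and the path runs in one stage. The motion at the top is shared between both contacts: of the stretching of the two forming bonds in the imaginary mode, C6-C4 makes up 55%. The old multiple bonds are still there at this point, with a C4-C8 bond order of 1.48 at the transition state and an N7-N5 bond order of 2.26.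

A practical question is whether electrons have moved from one molecule to the other. The frontier orbitals give a direction, in that the gap from the HOMO of partner B to the LUMO of partner A at B3LYP-D3(BJ)/def2-SVP, 4.0 eV, is smaller than the gap from the HOMO of partner A to the LUMO of partner B at B3LYP-D3(BJ)/def2-SVP, 6.8 eV. The fragment charges give a net charge of 0.00 e on partner A at the transition state and a net charge of 0.00 e on partner B at the transition state.

How far along the route does the top sit? Counted in bond order, on average the two forming bonds stand at 36% of their change in bond order at the transition state. Regarding the place of the saddle point, the blind forecast that the transition state would be central does not hold: this is an early transition state.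

That leaves the energies, and the convention comes with them: what follows is free energy (low modes after Grimme, 1 atm) at ωB97X-D/def2-TZVP on geometries from B3LYP-D3(BJ)/def2-SVP in the gas phase wherever nothing else is named, with each barrier counted from the separated molecules. Ring closure pays back, with a -13.3 kcal/mol reaction energy in free energy (low modes after Grimme, 1 atm) between the separate, relaxed molecules of the two sides at ωB97X-D/def2-TZVP//B3LYP-D3(BJ)/def2-SVP in the gas phase. Getting over the top costs a barrier in free energy (low modes after Grimme, 1 atm) above the separated molecules at ωB97X-D/def2-TZVP//B3LYP-D3(BJ)/def2-SVP in the gas phase that comes to 36.0 kcal/mol. Against this number, the blind forecast of 24.0 kcal/mol for the barrier in free energy (low modes after Grimme, 1 atm) above the separated molecules at ωB97X-D/def2-TZVP//B3LYP-D3(BJ)/def2-SVP in the gas phase was 12.0 kcal/mol too low.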